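Start with the reactant `[H]/N=N/[C:5](=[N:4]\[H])[CH:3](C)[C:2](=O)[NH2:9]`. C3 is a carbon carrying one hydrogen and a methyl group, and it sits between two functional groups. On one side is C2, the carbonyl carbon of a primary amide whose nitrogen is N9. On the other side is C5, which is doubly bonded to the imine nitrogen N4 and also carries a diazene unit. H9 is one of the two hydrogens on N9.

The products are `[H]/N=N/[C:5]([NH2:4])=[CH:3]/C` and `O=[C:2]=[NH:9]`, so the amide end leaves as a small fragment. To get there, N9-H9 breaks and N4-H9 forms, which hands the hydrogen from the amide nitrogen to the imine nitrogen. C3-C2 breaks, and this cuts the carbon chain. C2-N9 rises to a double bond in the departing fragment. C3-C5 rises to a double bond, while C5-N4 drops to a single bond, and the imine ends as an amino group on an alkene. At the saddle point the reacting atoms N4, C5, C3, C2, N9 and H9 form a ring of six atoms.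

The saddle point and the minima on both sides were optimised at B3LYP-D3(BJ)/def2-SVP; the other levels are single points on those geometries. How high is the climb at the geometry's own level? What do the other two levels make of the same climb, and of the reaction energy?

One convention comes in ahead of the energies: what follows is electronic energy at B3LYP-D3(BJ)/def2-SVP in the gas phase wherever nothing else is named, with each barrier counted from the minimum at the reactant end of the path. According to the calculation, on the geometries optimised at B3LYP-D3(BJ)/def2-SVP, the saddle point's and those of the minima on both sides, the barrier in electronic energy above the minimum at the reactant end of the path in the gas phase comes to 33.3 kcal/mol at B3LYP-D3(BJ)/def2-SVP, 33.6 kcal/mol at B3LYP/def2-SVP and 37.9 kcal/mol at M06-2X/def2-TZVP.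

Next come the reaction energies. At the geometry's own level the calculation gives a reaction energy in electronic energy between the minima at the two ends of the path at B3LYP-D3(BJ)/def2-SVP in the gas phase that comes to 10.4 kcal/mol. The second level in the series yields a reaction energy in electronic energy between the minima at the two ends of the path at B3LYP/def2-SVP//B3LYP-D3(BJ)/def2-SVP in the gas phase that comes to 7.9 kcal/mol. The third yields a reaction energy in electronic energy between the minima at the two ends of the path at M06-2X/def2-TZVP//B3LYP-D3(BJ)/def2-SVP in the gas phase that comes to 10.7 kcal/mol.

That leaves the shifts of the barrier, taken in the same order of levels. For the second level, set against B3LYP-D3(BJ)/def2-SVP, B3LYP/def2-SVP//B3LYP-D3(BJ)/def2-SVP moves the barrier, counted from the minimum at the reactant end of the path, by 0.2 kcal/mol, which counts as about the same, both in electronic energy in the gas phase. For the third, set against B3LYP-D3(BJ)/def2-SVP, M06-2X/def2-TZVP//B3LYP-D3(BJ)/def2-SVP raises the barrier, counted from the minimum at the reactant end of the path, by 4.6 kcal/mol, both in electronic energy in the gas phase.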